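`O=[S@@:4]1[CH2:3][CH:2]=[CH:8][CH2:5][O:7]1>>O=[S:4]=[O:7].[CH2:3]=[CH:2][CH:8]=[CH2:5]`

`O=[S@:4]1[CH2:3][C:2](c2cccc(C(F)(F)F)c2)=[CH:8][CH2:5][O:7]1>>O=[S:4]=[O:7].FC(F)(F)c1cccc([C:2](=[CH2:3])[CH:8]=[CH2:5])c1`

Read from left to right, both reactions drawn here are of one class: each is a retro-hetero-Diels-Alder loss of sulfur dioxide from a sultine to a diene.

Both the hydrogen member and the 3-(trifluoromethyl)phenyl member start from the same six-membered ring, with the same ring atoms in the same sequence: S4, C3, C2, C8, C5 and O7. S4 is the sulfur of the sultine: it carries an oxygen outside the ring and is bonded to O7 and to the methylene carbon C3 inside it. O7 links on to the methylene carbon C5, and C2 and C8 share the one double bond of the ring. In each reaction two ring bonds break, C3-S4 and C5-O7, and no new bond forms between atoms that were apart. C3-C2 rises to a double bond, C8-C5 rises to a double bond, O7-S4 rises to a double bond, and C2-C8 drops to a single bond.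

The one change lies on C2. In the hydrogen member C2 carries a hydrogen; in the 3-(trifluoromethyl)phenyl member it carries that aryl ring, whose trifluoromethyl group stands on the ring carbon next but one to the point of attachment. C2 is at neither end of a breaking bond; it is the direct neighbour of C3, which is. The products are sulfur dioxide, made of S4, O7 and the outer oxygen, and a diene running C3, C2, C8, C5: plain butadiene from the hydrogen member, and butadiene with the aryl ring on C2 from the 3-(trifluoromethyl)phenyl member.

No lower barrier is named where the two lie within 1.0 kcal/mol; either member's barrier starts from the reactant at its lowest located minimum; the geometries come from B3LYP-D3(BJ)/def2-SVP for both kinds of energy, the harmonic frequencies from the same level; the barriers are told at B3LYP-D3(BJ)/def2-SVP, in the gas phase, all of them; a free energy here means 298.15 K and an ideal gas at 1 atm for every molecule.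

The barriers in electronic energy are 21.5 kcal/mol for the hydrogen member and 18.9 kcal/mol for the 3-(trifluoromethyl)phenyl member: the 3-(trifluoromethyl)phenyl member has the lower one, by 2.6 kcal/mol.

The hydrogen member's barrier stands at 19.5 kcal/mol and the 3-(trifluoromethyl)phenyl member's at 17.5 kcal/mol in free energy; the 3-(trifluoromethyl)phenyl member's is the lower by 2.0 kcal/mol.

The change from electronic energy to free energy moves the hydrogen member's barrier by -2.0 kcal/mol and the 3-(trifluoromethyl)phenyl member's by -1.4 kcal/mol; the 3-(trifluoromethyl)phenyl member's barrier less the hydrogen member's makes a gap of -2.6 kcal/mol before the change and of -2.0 kcal/mol after, a move of 0.6 kcal/mol.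

Over 240 counted pairs, made of 221 reactions of this class, barriers move by 2.0 kcal/mol in the median, gaps by 0.3 kcal/mol, each taken without its sign; in eight of ten pairs the gap moves by 0.6 kcal/mol at most; where the gap is called in electronic energy, in 117 pairs, the order holds in free energy in 109, turns in none and is too close to call in 8; this pair is among those counted.

With a further pair of the class in view, carry the gap over from electronic energy to free energy unchanged and allow 0.6 kcal/mol, which covers eight cases of ten; against a gap's 0.3 kcal/mol, a barrier's own median move is 2.0 kcal/mol: twice as much or more; what is counted is how the change of the kind of energy carries through a pair, not the error of the harmonic treatment.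

This pair's own move of the gap, 0.6 kcal/mol, lies within the 0.6 kcal/mol of eight in ten; and the order stands: the lower barrier is the 3-(trifluoromethyl)phenyl member's in electronic energy and in free energy.

How often such an estimate holds was counted on some computed cases of the class; for further cases it may hold less often.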